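`C[C:9](=O)[O:1][N-:2][C:3](=[O:8])[CH2:7]CC1CCC1`

Notes to self, starting from the drawing. N2 carries the formal negative charge and has two neighbours, O1 and C3. O1 bears an acetyl group: it is bonded to C9, a carbonyl carbon that also holds a methyl group and a doubly bonded oxygen. C3 is a second carbonyl carbon, doubly bonded to O8, and its other neighbour is C7, a methylene carbon. Beyond C7 the chain has one further methylene group. The chain ends in a saturated ring of four carbons, and that ring is drawn alike on both sides.

The step as drawn: `C[C:9](=O)[O:1][N-:2][C:3](=[O:8])[CH2:7]CC1CCC1>>C[C:9](=O)[O-:1].C1CC(C[CH2:7][N:2]=[C:3]=[O:8])C1`

The step drawn here, read from left to right, is a Lossen rearrangement of an O-acyl hydroxamate anion to an isocyanate and a carboxylate ion.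

Reading across the arrow, C7 moves from C3 to N2: C7-C3 breaks and C7-N2 forms. N2-O1 breaks as well, and O1 departs with C9 as the carboxylate ion, which carries the negative charge on the right. On that side N2 sits between C7 and C3, and C3-N2 rises to a double bond. C3 stays bonded to O8, and the chain with its ring now hangs on N2. The two species on the right are one anion and one neutral molecule. The sequence of these bonds and the energy of the step remain open, and the calculation has to supply both.

Convention from here on: the setting, unless another is named: electronic energy, B3LYP-D3(BJ)/ma-def2-SVP (with p functions on hydrogen), a conductor-like polarizable continuum model of water, with a barrier measured from the minimum at the reactant end of the path; the geometries were optimised in that medium too. By bond order is meant the Wiberg bond order in the IAO basis.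

The atoms to watch are C7, C3, N2 and O1. At 3% of the stretch of the path in which the bonds change, the electronic energy at B3LYP-D3(BJ)/ma-def2-SVP (with p functions on hydrogen) in a conductor-like polarizable continuum model of water is 9.7 kcal/mol above the minimum at the reactant end of the path, with C7-N2 at 2.35 Å (bond order 0.03), C7-C3 at 1.56 Å (0.92), N2-O1 at 1.66 Å (0.78).

How high is the top of the path? The calculation gives a barrier of 26.4 kcal/mol at B3LYP-D3(BJ)/ma-def2-SVP (with p functions on hydrogen) in a conductor-like polarizable continuum model of water, in electronic energy, above the minimum at the reactant end of the path. Right beside it stands a barrier of 29.6 kcal/mol at ωB97M-V/def2-TZVP//B3LYP-D3(BJ)/ma-def2-SVP (with p functions on hydrogen) in a conductor-like polarizable continuum model of water, in electronic energy, above the minimum at the reactant end of the path.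

Where on the path does the transition state lie? The transition state is reached at 42% of the stretch of the path in which the bonds change. And judged by bond order, is that point early, central or late? Early or late is judged here by the bond orders: on average the three forming and breaking bonds have come 49% of their way at the transition state (early under 40%, late over 60%), which makes it central; the place on the way, in per cent of the stretch, is a second measure.

Do C7-N2, C7-C3 and N2-O1 change together or one after the other? Along the path C7-N2 lags behind N2-O1, and along the path C7-C3 lags behind N2-O1. How do they stand against each other at the transition state? At the transition state, N2-O1 is further along than C7-N2, and N2-O1 is further along than C7-C3 at the transition state. The path has a single stage.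

Next, look at C7-N2 and N2-O1 again. At 49% of the stretch of the path in which the bonds change, the electronic energy at B3LYP-D3(BJ)/ma-def2-SVP (with p functions on hydrogen) in a conductor-like polarizable continuum model of water is 25.3 kcal/mol above the minimum at the reactant end of the path, with C7-N2 at 2.00 Å (bond order 0.39), C7-C3 at 1.79 Å (0.46), N2-O1 at 2.27 Å (0.13). The point at 49% of that stretch is not the path's end: its energy stands 58.3 kcal/mol above the minimum at the product end of the path. The calculation finds a reaction energy of -33.0 kcal/mol at B3LYP-D3(BJ)/ma-def2-SVP (with p functions on hydrogen) in a conductor-like polarizable continuum model of water, in electronic energy, between the minima at the two ends of the path.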